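The forecaster thought at once of a loss of dihydrogen through a four-membered ring. What has to be known before such a thought can carry any weight? To begin with, what the drawn structures themselves say. The reactant is `CC(=O)/N=[CH:1]/[OH:5]`. In it C1 bears H1 and the hydroxyl oxygen O5, and O5 bears H5. The products are `CC(=O)N=[C:1]=[O:5]` and `[H][H]`. Between these pictures C1-H1 breaks, O5-H5 breaks and H5-H1 forms, while C1-O5 rises to a double bond. The four reacting atoms C1, O5, H5 and H1 make up the ring at the saddle point.

How high a barrier did that suggest? The forecaster reasoned that two strong bonds to hydrogen would have to give way in a cramped four-centred arrangement while the new bond between the hydrogens would be only partly made. It thought that opposite partial charges on the two hydrogens should help somewhat, and that the new cumulated unit next to the acetyl group should help as well. Even so, the forecaster expected a high barrier.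

Which of the two breaking bonds would be stretched more? The forecaster reasoned that the hydrogen on carbon would be handed over as a hydride toward the polarised proton on oxygen, so C1-H1 should be the more extended one. It thought that O5-H5 would be stiffer and should stretch less.

Where would the transition state stand between the two sides? The forecaster pictured both old bonds as largely broken and the new one as nearly made, so the transition state should be late.

Now the geometry. At the saddle point the calculation gives 1.02 Å for H5-H1 and 1.37 Å for C1-H1 and 1.36 Å for O5-H5 at the transition state.

A length alone does not tell how much of a bond remains, and for that a definition is needed: the charges are IAO charges and the bond orders are of Wiberg's kind, in the IAO basis, at B3LYP-D3(BJ)/def2-SVP on the data set's geometries. With that in hand, the calculation gives a bond order of 0.43 for C1-H1 at the transition state, a bond order of 0.23 for O5-H5 and a bond order of 0.28 for H5-H1. The carbon-oxygen bond of the ring shows a bond order of 1.43 for C1-O5. How far has each bond come? On the two breaking bonds: C1-H1 has made 52% of its change in bond order, and O5-H5 has made 72% of its change in bond order. By this measure O5-H5 has come further, so the forecast that C1-H1 would be the more stretched bond does not hold. On the forming bond: H5-H1 has made 28% of its change in bond order. Over the set, on average the three forming and breaking bonds stand at 51% of their change in bond order. What of the opposite charges on the hydrogens? The calculation gives H1 with a charge of 0.01 e and H5 with a charge of 0.34 e.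

Before any energy can be weighed, its convention has to be fixed: energies are given in electronic energy at B3LYP-D3/TZVP in the gas phase, unless something else is named, and a barrier is counted from the reactant as the data set optimised it on its own. The energies are the RGD1 data set's own, at B3LYP-D3/TZVP; the set assigned the saddle point to this reaction with a trained classifier and reports no path followed from it at a DFT level; bond orders and charges are ours, at B3LYP-D3(BJ)/def2-SVP on the data set's geometries. The calculation gives a 76.8 kcal/mol barrier in electronic energy at B3LYP-D3/TZVP in the gas phase (above the reactant as the data set optimised it on its own). Between the two sides it gives a reaction energy of 6.3 kcal/mol in electronic energy at B3LYP-D3/TZVP in the gas phase (between the molecules of the two sides, each as the data set optimised it on its own). For the way back there is a reverse barrier in electronic energy at B3LYP-D3/TZVP in the gas phase (above the separate products, each as the data set optimised it on its own) that comes to 70.6 kcal/mol.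

What remains is the reckoning, item by item. On the barrier: the blind forecast of 72.0 kcal/mol for the barrier in electronic energy at B3LYP-D3/TZVP in the gas phase (above the reactant as the data set optimised it on its own) lies 4.8 kcal/mol under the calculated value. On the bond from carbon to hydrogen: the blind forecast of 1.50 Å for C1-H1 at the transition state is 0.13 Å longer than the calculated value and counts as a hit. On the bond from oxygen to hydrogen: the forecast of 1.28 Å for O5-H5 is 0.08 Å shorter than the calculated value and counts as a hit. On the position of the saddle point: the blind forecast that the transition state would be late does not hold: this is a central transition state.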